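Let us begin with what stands on the board: `C[Si:1](C)(C)[C@@H:8]1[CH:2]=[CH:7][CH:3]=[C:6]1Cl`. It is a five-membered carbon ring with two double bonds and one chlorine. The trimethylsilyl group sits on C8, the one ring carbon outside both double bonds, and C8 also carries a hydrogen. Now we look at the neighbours of C8. On one side we have C2, which carries a hydrogen and is doubly bonded to C7. On the other side we have C6, which carries the chlorine and is doubly bonded to C3. C7 and C3 are joined by a single bond. We have two neighbouring carbons, and each of them can receive the silicon.

Let us write out the fork. Path 1 takes the silicon to the hydrogen-bearing neighbour: `C[Si:1](C)(C)[C@@H:8]1[CH:2]=[CH:7][CH:3]=[C:6]1Cl>>C[Si:1](C)(C)[C@H:2]1[CH:8]=[C:6](Cl)[CH:3]=[CH:7]1`. Here Si1-C2 forms and Si1-C8 breaks. C8-C6 and C7-C3 rise to double bonds, and C2-C7 and C3-C6 drop to single bonds. We end at `C[Si](C)(C)[C@@H]1C=CC(Cl)=C1`, where the chlorine stands on a double-bond carbon again. Path 2 takes the silicon to the chlorine-bearing neighbour: `C[Si:1](C)(C)[C@@H:8]1[CH:2]=[CH:7][CH:3]=[C:6]1Cl>>C[Si:1](C)(C)[C@:6]1(Cl)[CH:8]=[CH:2][CH:7]=[CH:3]1`. Here Si1-C6 forms and Si1-C8 breaks. C8-C2 and C3-C7 rise to double bonds, and C6-C3 and C7-C2 drop to single bonds. We end at `C[Si:1](C)(C)[C:6]1(Cl)[CH:8]=[CH:2][CH:7]=[CH:3]1`, where C6 carries both the silyl group and the chlorine.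

What would one expect from these drawings alone? The forecaster pictured one event on both paths, with silicon bridging C8 and the receiving carbon. It reasoned that any difference would come from the chlorine on C6. The forecaster argued that the lone pairs of chlorine would conjugate with the double bonds in the reactant, and that path 2 would lose this conjugation. It thought that silicon and chlorine on one carbon would be unfavourable. The forecaster reasoned that a less stable product would drag the transition state up with it. It expected the lone pairs of chlorine to repel the silicon and its methyl groups near C6. The forecaster thought that the inductive pull of chlorine might help path 2 by stabilising anionic character at C6. The forecaster judged that this help would count for less than the losses just named. On path 1 the silyl group would move to a plain ring carbon, and the chlorine would stay in its conjugated position throughout. The forecaster expected that path 1 would have the lower barrier, and it guessed a figure for the gap.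

Here is our convention for what comes now: the level is ωB97M-V/def2-TZVP//B3LYP-D3(BJ)/def2-SVP in the gas phase and the energies are given in electronic energy, unless something else is named; a barrier is counted from the reactant at its lowest located minimum. On the order of the two barriers, the blind forecast that path 1 would have the lower barrier holds: the barrier in electronic energy above the reactant at its lowest located minimum at ωB97M-V/def2-TZVP//B3LYP-D3(BJ)/def2-SVP in the gas phase on path 1, 13.9 kcal/mol, is lower than that on path 2, 17.8 kcal/mol. The blind forecast of 2.5 kcal/mol for the gap by which path 1 would lie below the other, both barriers taken in electronic energy above the reactant at its lowest located minimum at ωB97M-V/def2-TZVP//B3LYP-D3(BJ)/def2-SVP in the gas phase, came out 1.4 kcal/mol too small, which counts as a hit.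

Setting the two paths against each other, path 1 is favoured over path 2, of the paths computed. In numbers, the barrier in electronic energy above the reactant at its lowest located minimum at ωB97M-V/def2-TZVP//B3LYP-D3(BJ)/def2-SVP in the gas phase of path 1 lies 3.9 kcal/mol below that of path 2.

Now we go to the two transition states and ask how far each bond has travelled, and for that the bond orders are of Wiberg's kind, in the IAO basis, at B3LYP-D3(BJ)/def2-SVP. The transition state is central in both paths. On path 1 we take the incoming silicon: Si1-C2 has covered 49% of the way to its product bond order at the transition state of path 1. Turning to the bond that breaks, at the transition state of path 1, Si1-C8 and Si1-C2 are about equally far along. On path 2 the incoming bond is Si1-C6, and Si1-C6 has covered 43% of the way to its product bond order at the transition state of path 2. Placing the two saddle points side by side, the two paths are about the same in the mean share of their change in bond order that the two forming and breaking bonds have made, the share of its change in bond order that Si1-C8 has made and the synchronicity, all at the transition state.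

Next we compare the two ends of each reaction: the reaction energy in electronic energy between the separate, relaxed molecules of the two sides at ωB97M-V/def2-TZVP//B3LYP-D3(BJ)/def2-SVP in the gas phase on path 1, 0.2 kcal/mol, is lower than that on path 2, 3.7 kcal/mol. We can read the two barriers once more at the level of the geometries: the barrier in electronic energy above the reactant at its lowest located minimum at B3LYP-D3(BJ)/def2-SVP in the gas phase on path 1, 15.9 kcal/mol, is lower than that on path 2, 19.0 kcal/mol.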